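Look at this step with me, and keep your eye on the labels: `COc1ccc([N+:8]([BH3-:6])=[C:9](C)C)cc1>>COc1ccc([N:8]([BH2:6])[CH:9](C)C)cc1`. The forecaster reasoned straight away that C9 should be electrophilic, sitting next to a positively charged N8. The step drawn here, read from left to right, is a hydride shift from boron to carbon in the Lewis adduct of a borane and an imine. The step starts from the Lewis adduct of the borane and the imine, and the B-N bond stays; this calculation treats that adduct alone, in the gas phase.

Now read the drawing for yourself. On the left, N8 carries a formal plus charge and B6 a formal minus charge. N8 is bonded to B6, to the aryl ring with its para-methoxy group, and to C9, which bears two methyl groups. B6 carries three hydrogens, and one of them is H6. On the right, the former H6 sits on C9 and two hydrogens remain on B6. So what has to change? H6-C9 forms, B6-H6 breaks, and C9-N8 drops to a single bond.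

How high should the barrier be? The forecaster reasoned that the two methyl groups on C9 should raise it somewhat. It mistakenly thought the para-methoxyphenyl group on N8 would spread the positive charge through the ring, though resonance shares that charge only between N8 and C9, and so it expected the group to make C9 less electrophilic. It reasoned that this too should raise the barrier a little. The forecaster argued that the hydride must cross a tight ring and that this should carry an intrinsic cost of its own.

And what should the transition state look like? The forecaster expected a clearly stretched B6-H6 and a new H6-C9 that would still be long. It judged that these two stretches should be nearly symmetric. The forecaster concluded that the transition state should be central.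

Now you can turn to the calculation. Here, the level is B3LYP-D3(BJ)/def2-TZVP//B3LYP-D3(BJ)/def2-SVP in the gas phase and the energies are given in electronic energy, unless something else is named; a barrier is counted from the reactant at its lowest located minimum. What do you meet at the top of the path? The saddle point has a single imaginary frequency of 331i cm-1, and the path runs in one stage. As for the height of that saddle point, the calculation arrives at a barrier of 26.6 kcal/mol in electronic energy above the reactant at its lowest located minimum at B3LYP-D3(BJ)/def2-TZVP//B3LYP-D3(BJ)/def2-SVP in the gas phase. The blind forecast of 28.0 kcal/mol for the barrier in electronic energy above the reactant at its lowest located minimum at B3LYP-D3(BJ)/def2-TZVP//B3LYP-D3(BJ)/def2-SVP in the gas phase lies 1.4 kcal/mol over the calculated value and counts as a hit. And the whole step? For the two ends of it you have a reaction energy of -22.5 kcal/mol in electronic energy between the separate, relaxed molecules of the two sides at B3LYP-D3(BJ)/def2-TZVP//B3LYP-D3(BJ)/def2-SVP in the gas phase.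

Next, take the geometry of the saddle point, beginning with the bond being made. The optimised structure has an H6-C9 distance of 1.93 Å at the transition state. The forecast of 1.45 Å for H6-C9 is 0.48 Å shorter than the calculated value. At the other end of the path you meet an H6-C9 distance of 1.10 Å at the product end of the path.

What about the bond being broken? You begin from a B6-H6 distance of 1.22 Å at the reactant end of the path and arrive at a B6-H6 distance of 1.26 Å at the transition state. The forecast of 1.40 Å for B6-H6 is 0.14 Å longer than the calculated value.

How far has each bond come by this point? To answer that you need a measure, and here the bond orders are of Wiberg's kind, in the IAO basis and the charges are IAO charges, at B3LYP-D3(BJ)/def2-SVP. At the transition state you find H6-C9 with a bond order of 0.11 at the transition state and B6-H6 with a bond order of 0.79. Beside them stand C9-N8 with a bond order of 1.36 and B6-N8 with a bond order of 0.71. Put as progress, H6-C9 has covered 11% of the way to its product bond order, and B6-H6 has covered 19% of the way to its product bond order. On average the two forming and breaking bonds stand at 15% of their change in bond order. And what moves in the imaginary mode? Of the stretching of the two forming and breaking bonds in the imaginary mode, H6-C9 makes up 99%.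

Turning to the position of the transition state on the path, the blind forecast that the transition state would be central does not hold: this is an early transition state.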